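Bonds to track in `[c:9]1(c(NC(=O)c2ccc(C#N)cc2)/c(c1=O)=N/[C@H](C(C)(C)C)C)[O-:8].C[CH2:1][Br:3]>>[O:8]([c:9]1c(NC(=O)c2ccc(C#N)cc2)/c(c1=O)=N/[C@@H](C)C(C)(C)C)[CH2:1]C.[Br-:3]`: O8-C1 forms and C1-Br3 breaks. O8 carries the formal negative charge of the substrate and is bonded to C9. C1 is the methylene carbon of the bromoethane, and Br3 ends up as bromide, the second product. The substrate also holds a four-membered ring, with the amide nitrogen on one ring carbon and the imine nitrogen on another.

As drawn, the step is an SN2 attack on an alkyl halide by an oxygen of a squaramide anion.

There is one saddle point to think about here, and several numbers can be quoted for it. How high is the barrier? In which kind of energy is it quoted? Counted from where? How far apart do the answers lie?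

Convention for these notes: barriers count from the separated molecules, as gas-phase electronic energy, if nothing else is said. The origin of both geometries and energies is a neural network potential named OrbMol v2.

The calculation gives the step a 4.8 kcal/mol barrier above the isolated molecules, in electronic energy. The path was traced from a single initial conformer.

Next, the kind of energy. Note to self on the treatment of low modes after Grimme: each vibration gets an entropy between that of a harmonic oscillator and that of a free rotor, closer to the rotor the softer the vibration, while zero-point energy and enthalpy stay harmonic. With that treatment the step has a 19.2 kcal/mol barrier above the isolated molecules, in free energy (Grimme's treatment of low modes, at 298 K and 1 atm). Put as a shift, free energy instead of electronic energy lifts the barrier counted from the isolated molecules by 14.4 kcal/mol.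

Now the zero. Two partners offer two places to count from: the molecules apart, or the two sitting together in one minimum. The second zero gives a 14.4 kcal/mol barrier above the two partners' complex, in electronic energy. Comparing the two zeros directly, the electronic barrier is 9.6 kcal/mol higher from the two partners' complex than from the isolated molecules. For the same saddle point, the last entry in these notes is a 15.9 kcal/mol barrier above the partners' complex, in free energy. The potential mimics ωB97M-V with def2-TZVPD.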